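In `[N-:6]=[N+:3]=[O:4].CC(C)(C)C[C:7]#[CH:5]>>CC(C)(C)C[c:7]1[o:4][n:3][n:6][cH:5]1`, the bonds that have to be made are O4-C7 and N6-C5. The step drawn here, read from left to right, is a 1,3-dipolar cycloaddition of nitrous oxide to an alkyne. Nitrous oxide is an open chain of three atoms, with N3 in the middle, joined by double bonds to N6 on one side and O4 on the other; N3 carries a formal positive charge and N6 a formal negative charge. The alkyne is a neutral hydrocarbon whose triple bond, between C7 and C5, stands at the end of its chain. C5 carries a hydrogen atom, and C7 carries a methylene group that links it to a tert-butyl group. The product is a neutral molecule built on a five-membered ring of one oxygen, two nitrogens and two carbons, in the sequence O4, N3, N6, C5, C7. The oxygen end of the dipole, O4, is bonded in this ring to the carbon bearing the side chain, C7, and the nitrogen end, N6, to the carbon bearing the hydrogen atom, C5. O4-N3 drops to a single bond, and C7-C5 goes from a triple to a double bond. No pair of atoms bonded in the reactants is separated.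

Reaction energies are differences between the separate, relaxed molecules of the two sides; the comparison is of electronic energies in the gas phase; both levels are run on one set of geometries, from B3LYP-D3(BJ)/def2-SVP. This step's reaction energy reads -46.0 kcal/mol at B3LYP-D3(BJ)/def2-SVP and -40.4 kcal/mol at B3LYP-D3(BJ)/def2-TZVP, a shift of +5.6 kcal/mol. In this class, with 119 steps counted, the shift has a median of +5.8 kcal/mol, eight of ten from +5.3 kcal/mol to +6.3 kcal/mol; this step is among those counted and lies inside that span. As to a further step of the class, the reaction energy at B3LYP-D3(BJ)/def2-TZVP is estimated as the one at B3LYP-D3(BJ)/def2-SVP plus 5.8 kcal/mol, usually to within 0.5 kcal/mol (how far that span reaches from its median); the margin tells how well the one level can stand in for the other in this class, not how accurate either is. On this step: -46.0 kcal/mol plus 5.8 kcal/mol gives -40.2 kcal/mol; at B3LYP-D3(BJ)/def2-TZVP the calculation gives -40.4 kcal/mol; the difference, 0.2 kcal/mol, is inside the margin; without the median shift the two values lie 5.6 kcal/mol apart.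

How often such an estimate holds was counted on some computed cases of the class; for further cases it may hold less often.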